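From `C[SiH:2](C)[CH2:5][C:7](c1cccc([N+](=O)[O-])c1)=[O:1]>>C[SiH:2](C)[O:1][C:7](c1cccc([N+](=O)[O-])c1)=[CH2:5]`, the bonds to account for are Si2-O1, which forms, and Si2-C5, which breaks. As drawn, from left to right, this step is a 1,3-shift of a silyl group from carbon to oxygen.

Left side: `C[SiH:2](C)[CH2:5][C:7](=[O:1])c1cccc([N+](=O)[O-])c1`, a ketone with a silicon atom on the carbon next to the carbonyl. The carbonyl carbon is C7, double-bonded to O1. C7 has two further partners, a benzene ring and the methylene carbon C5. The ring carries a nitro group meta to C7. C5 has two hydrogens, and its remaining partner is Si2. Si2 belongs to a dimethylsilyl group: two methyl groups, one hydrogen, and C5 as its fourth partner. On this side O1 is bonded to C7 alone and has no bond to silicon.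

Right side: `[CH2:5]=[C:7]([O:1][SiH:2](C)C)c1cccc([N+](=O)[O-])c1`, a silyl enol ether. Si2 passes from C5 to O1, the two ends of the three-atom chain C5, C7, O1. O1 now bridges Si2 and C7, as the oxygen of an ether link. C7-O1 drops to a single bond. C5-C7 rises to a double bond. C5 becomes a methylene end, with two hydrogens and C7 as its only partners. C7 is now an alkene carbon, and the benzene ring and O1 are its substituents. The silicon atom now has oxygen as its fourth partner, next to its two methyl groups and its hydrogen.

Reaction energies are differences between the reactant and the product, each at its lowest located minimum; all energies are electronic energies in the gas phase; both levels are run on one set of geometries, from B3LYP-D3(BJ)/def2-SVP. At M06-2X/def2-TZVP this step's reaction energy is -11.6 kcal/mol; at ωB97M-V/def2-TZVP it is -8.5 kcal/mol: a shift of +3.1 kcal/mol. In this class, with 203 steps counted, the median shift is +2.9 kcal/mol, with eight of ten between +2.5 kcal/mol and +3.4 kcal/mol; this step is among those counted and lies inside that span. With a further step of this class in hand, its reaction energy at M06-2X/def2-TZVP plus 2.9 kcal/mol stands for the one at ωB97M-V/def2-TZVP, give or take 0.5 kcal/mol, as far as that span reaches from the median; that margin is on the change of level alone. Worked on this step, -11.6 kcal/mol plus 2.9 kcal/mol makes -8.7 kcal/mol, against -8.5 kcal/mol at ωB97M-V/def2-TZVP; the difference, 0.2 kcal/mol, is inside the margin.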